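Which groups sit on the reacting atoms? The azomethine ylide `CC/[CH:5]=[N+:1](/C)[CH2-:8]` has an ethyl group on C5, a methyl group on N1 and only hydrogens on C8. Formally, N1 bears the positive charge and C8 the negative one. In the alkene `C[C:7](C)=[CH2:3]`, C7 bears two methyl groups and C3 is a bare methylene end. Each molecule therefore offers one substituted and one unsubstituted reacting carbon.

Which bonds can form? The two ends of the ylide can meet the two ends of the alkene in two ways. The substituted carbon at unsubstituted carbon path joins C5 to C3 and C8 to C7, as drawn in `CC/[CH:5]=[N+:1](/C)[CH2-:8].C[C:7](C)=[CH2:3]>>CC[C@@H:5]1[N:1](C)[CH2:8][C:7](C)(C)[CH2:3]1`. The substituted carbon at substituted carbon path pairs them the other way, and C5-C7 and C8-C3 form, as drawn in `CC/[CH:5]=[N+:1](/C)[CH2-:8].C[C:7](C)=[CH2:3]>>CC[C@H:5]1[N:1](C)[CH2:8][CH2:3][C:7]1(C)C`. Two bonds form on each path, while C5-N1 and C3-C7 each drop to a single bond. Each product is a five-membered ring that contains N1: `CC[C@H]1CC(C)(C)CN1C` on one path and `CC[C@H]1N(C)CCC1(C)C` on the other.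

What would one look for in these structures alone? One would expect the two substituted carbons to keep apart. The forecaster reasoned that a bond from C5 to C7 would bring the ethyl group and both methyl groups into one region of the forming ring. It reasoned that the other pairing would let each substituted carbon meet a bare partner. The forecaster thought, probably mistakenly, that the ethyl group would make C5 the nucleophilic end of the ylide, a role that more likely falls to C8. It expected the empty orbital of the alkene to be polarised toward C3, which is probably also a mistake, as the methyl groups tend to polarise that orbital toward C7. The forecaster judged that both arguments would point the same way. The forecaster expected that the substituted carbon at unsubstituted carbon path would have the lower barrier, and it guessed a size for the gap between the two barriers.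

Unless the sentence names something else, read every energy as electronic energy at ωB97M-V/def2-TZVP on geometries from B3LYP-D3(BJ)/def2-SVP in the gas phase and every barrier as measured from the separated molecules. Concerning the order of the two paths, the blind forecast that the substituted carbon at unsubstituted carbon path would have the lower barrier holds: the barrier in electronic energy above the separated molecules at ωB97M-V/def2-TZVP//B3LYP-D3(BJ)/def2-SVP in the gas phase on the substituted carbon at substituted carbon path, 6.4 kcal/mol, is higher than that on the substituted carbon at unsubstituted carbon path, 5.0 kcal/mol. The blind forecast of 3.5 kcal/mol for the gap by which the substituted carbon at unsubstituted carbon path would lie below the other, both barriers taken in electronic energy above the separated molecules at ωB97M-V/def2-TZVP//B3LYP-D3(BJ)/def2-SVP in the gas phase, came out 2.1 kcal/mol too large.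

Now the two barriers side by side. The substituted carbon at unsubstituted carbon path is favoured over the substituted carbon at substituted carbon path, of the paths computed, and the barrier in electronic energy above the separated molecules at ωB97M-V/def2-TZVP//B3LYP-D3(BJ)/def2-SVP in the gas phase of the substituted carbon at substituted carbon path lies 1.4 kcal/mol above that of the substituted carbon at unsubstituted carbon path.

What do the transition states look like? At both of them the reacting atoms form a ring of five atoms. Charges are IAO charges and bond orders are Wiberg bond orders in the IAO basis, at B3LYP-D3(BJ)/def2-SVP. How far have the new bonds come? C5-C3 stands at 26% of its change in bond order at the transition state of the substituted carbon at unsubstituted carbon path, and C8-C7 stands at 25% of its change in bond order. C5-C3 and C8-C7 are about equally far along at the transition state of the substituted carbon at unsubstituted carbon path. Then the other pairing: C5-C7 stands at 25% of its change in bond order at the transition state of the substituted carbon at substituted carbon path, and C8-C3 stands at 28% of its change in bond order. C8-C3 and C5-C7 are about equally far along at the transition state of the substituted carbon at substituted carbon path. As for their place along the paths, the transition state is early in both paths.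

Where do the charges stand? At the ylide ends, the two paths are about the same in the charge on C5 and the charge on C8, all at the transition state. The alkene ends carry -0.33 e on C3 at the transition state of the substituted carbon at unsubstituted carbon path and 0.00 e on C7. The other path shows -0.33 e on C3 at the transition state of the substituted carbon at substituted carbon path and -0.01 e on C7.

What of the two products? The reaction energy in electronic energy between the separate, relaxed molecules of the two sides at ωB97M-V/def2-TZVP//B3LYP-D3(BJ)/def2-SVP in the gas phase on the substituted carbon at unsubstituted carbon path, -70.4 kcal/mol, is lower than that on the substituted carbon at substituted carbon path, -67.7 kcal/mol.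

Last, the barriers once more: the barrier in electronic energy above the separated molecules at B3LYP-D3(BJ)/def2-SVP in the gas phase on the substituted carbon at unsubstituted carbon path, 1.3 kcal/mol, and that on the substituted carbon at substituted carbon path, 2.2 kcal/mol, are about the same.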